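The reaction as drawn is `Br[C:2]([CH:5]=[C:8]=[O:6])=[O:9].C[C:3](C(F)(F)F)=[O:10]>>C[C@:3]1(C(F)(F)F)[O:9][C:2](Br)=[CH:5][C:8](=[O:6])[O:10]1`. The step drawn here, read from left to right, is a [4+2] cycloaddition of an alpha-oxoketene with a carbonyl compound to a 1,3-dioxin-4-one. On the ketene molecule, C2 carries a bromine and the carbonyl oxygen O9, and it is joined through C5, which bears one hydrogen, to the ketene carbon C8, with O6 as the ketene oxygen. The ketone has C3 as its carbonyl carbon, with O10 on it and a methyl group and a trifluoromethyl group at its sides. Two bonds form, and each joins the two molecules: O9-C3 closes between the oxygen on the acid bromide end and the ketone carbon, and C8-O10 closes between the ketene carbon and the ketone oxygen. C3-O10 drops to a single bond, O9-C2 drops to a single bond, C5-C8 drops to a single bond, and C2-C5 rises to a double bond. The product ring has six atoms, in the sequence C3, O9, C2, C5, C8, O10. C3 ends up with four different groups, O9, O10, methyl and trifluoromethyl, and the product is drawn with one defined configuration there. Each barrier stands above the separated molecules; one level serves throughout, B3LYP-D3(BJ)/def2-SVP, and the energies are electronic; every structure stays as optimised in the gas phase; a solvent model changes the energy alone. For this step the calculation gives a barrier of 2.1 kcal/mol in the gas phase and of 3.7 kcal/mol in a conductor-like polarizable continuum model of toluene: a change of +1.6 kcal/mol. With 86 steps of this class counted, the same change of medium shifts the barrier by +1.4 kcal/mol in the median, and by +0.6 kcal/mol to +1.8 kcal/mol in eight of ten; this step is one of the counted; it lies within that span. When a further step of the class is taken up, the class's rule gives that step's barrier in the conductor-like model of toluene as the one in the gas phase plus 1.4 kcal/mol; the margin that goes with the estimate is 0.8 kcal/mol, the farthest that the span runs from its median; the margin is as wide as the shift scatters in the class and says nothing of a model's accuracy; more than half of the median shift is margin here (0.8 kcal/mol of 1.4 kcal/mol): the direction carries to a further step, the size much less so. With this step's own numbers the rule reads 2.1 kcal/mol plus 1.4 kcal/mol, or 3.5 kcal/mol; the calculation in the conductor-like model of toluene gives 3.7 kcal/mol, a distance of 0.2 kcal/mol, inside the margin; the barrier in the gas phase, left as it is, lies 1.6 kcal/mol from the value computed in the conductor-like model of toluene.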